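Student: What does this chain of two computed steps do to the molecule, bond by bond, and how high is each barrier?

Tutor: Let us look at the first molecule as drawn, with nothing changed. It is `CC1(C)C[C@H]1OC=O`, and with labels on the atoms that take part it is written `C[C:5]1(C)[C@H:4]([O:6][CH:2]=O)[CH2:3]1`. Three carbons, C5, C4 and C3, make a three-membered ring. C5 carries two methyl groups and no hydrogen. C3 is a plain methylene member of the ring. C4 is the stereocentre: it carries one hydrogen and the oxygen O6. O6 is the single-bonded oxygen of an ester group. Its other neighbour is C2, a formyl carbon with one hydrogen and a double-bonded oxygen that bears no label.

The labels are carried from one step into the next, so that an atom has one label throughout. Where a molecule has several like atoms, which of them gets the label is our convention, no finding. From the first structure to the last, by the labels: C2-C4 is there at the end and was not at the start; C5-C4, C2-O6 and C3-C4 were there at the start and are not at the end; C5-C2 forms and breaks again on the way.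

That list leaves questions. Which of these changes belongs to which step? What molecule stands between the two steps? How far has each bond come at each saddle point, and how high does each saddle point lie?

Take the first step. In step 1 C5-C2 forms and C5-C4 and C2-O6 break. What molecule does that give? It gives `CC(C)(C=O)CC=O`, with labels `C[C:5](C)([CH:2]=O)[CH2:3][CH:4]=[O:6]`. Read it atom by atom. The three-membered ring is gone, and the molecule is an open string of carbons. C5 keeps its two methyl groups and its bond to C3, and its fourth neighbour is now the formyl carbon C2. C2 has its hydrogen and its unlabelled double-bonded oxygen, and in place of O6 it has C5 as neighbour: the ester group has become an aldehyde group on a carbon with four carbon neighbours. C4 is bonded to C3, to its hydrogen and to O6. C4-O6 rises to a double bond. C4 is thereby the carbon of a second aldehyde group.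

At the saddle point the reacting atoms C5, C4, O6 and C2 form a ring of four atoms. How far apart are the pairs there? The optimised structure has lengths of 1.86 Å for C5-C4 and 1.82 Å for C2-O6 and 2.17 Å for C5-C2 at the saddle point of step 1. For the next numbers, charges are IAO charges and bond orders are Wiberg bond orders in the IAO basis, at B3LYP-D3(BJ)/def2-SVP on the data set's geometries. The two breaking bonds show a C5-C4 bond order of 0.42 at the saddle point of step 1 and a C2-O6 bond order of 0.41. The forming bond shows a C5-C2 bond order of 0.32, and beside it stands a C4-O6 bond order of 1.21.

How high is this saddle point? What is given here are electronic energies, without zero-point or thermal corrections, at B3LYP-D3/TZVP in the gas phase, and a barrier counts from the side before its step, each molecule optimised on its own. The energies are the RGD1 data set's own, at B3LYP-D3/TZVP; the set tied each saddle point to its reaction by a trained classifier and reports no path followed from any of them at a DFT level; bond orders and charges are ours, at B3LYP-D3(BJ)/def2-SVP on its geometries. The data set lists step 1 in the opposite direction: there the side told here as the reactant is listed as the product, and the barrier told here is counted from the data set's own energies of the saddle point and of that side. For this rearrangement the calculation finds a barrier of 61.7 kcal/mol for step 1. Between its two sides stands a reaction energy of -8.7 kcal/mol for step 1. The way back has a reverse barrier of 70.3 kcal/mol for step 1.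

Now the second step, whose reactant is the molecule with two aldehyde groups just described. In step 2 C2-C4 forms and C5-C2 and C3-C4 break. By its label, C2 is the formyl carbon on C5, and C4 is the aldehyde carbon on the other side of the methylene C3. The product side has two molecules, `C=C(C)C` and `O=CC=O`, with labels `C[C:5](C)=[CH2:3]` and `O=[CH:2][CH:4]=[O:6]`. In the hydrocarbon, C5 has its two methyl groups and C3 is a methylene group. C5-C3 rises to a double bond. In the other product the two aldehyde carbons C2 and C4 are bonded to each other; each has one hydrogen and one double-bonded oxygen, and the oxygen on C4 is O6.

At this saddle point the reacting atoms C2, C5, C3 and C4 form a ring of four atoms. The computed geometry has lengths of 1.78 Å for C2-C4 and 2.35 Å for C5-C2 and 1.63 Å for C3-C4 at the saddle point of step 2. The new bond shows a C2-C4 bond order of 0.61. The two breaking bonds show a C5-C2 bond order of 0.17 and a C3-C4 bond order of 0.77. The bond that becomes the double bond of the alkene shows a C5-C3 bond order of 1.12. The climb comes out as a barrier of 68.5 kcal/mol for step 2. Between the two sides stands a reaction energy of 27.7 kcal/mol for step 2. The way back has a reverse barrier of 40.9 kcal/mol for step 2.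

With both products drawn, the two steps can be looked at as one chain. No number here says that a molecule would take this road. Each step stands in the data set as an entry of its own, and we have laid them end to end: one entry's product is the next entry's reactant, and its energies in the two entries agree within 0.05 kcal/mol.

One group of statements is about barriers and saddle points. The largest barrier, 68.5 kcal/mol, is step 2's, and no rise to a later saddle point is larger: judged by electronic energy, step 2 is the slowest step of this chain. Beside that, the slowest step of this chain is not its highest point: step 2 has the largest barrier, and the highest point is the saddle point of step 1. On the top of this road: the saddle point of step 1, 61.7 kcal/mol above the starting molecule, is the highest point of this chain.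

The other group puts the sides and a saddle point on one common scale. This chain ends 19.0 kcal/mol above the starting molecule. The saddle point of step 2 lies 59.8 kcal/mol above the starting molecule: the product of step 1 lies 8.7 kcal/mol below the starting molecule, and step 2's barrier of 68.5 kcal/mol comes on top of that.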